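What does it take for this step to go, `C[C:7](=[O:6])[O:3][CH2:4][CH2:1]C(F)(F)C(F)(F)F>>C[C:7]([OH:6])=[O:3].FC(F)(F)C(F)(F)[CH:1]=[CH2:4]`, and what does its transition state look like?

On seeing these structures the forecaster thought of one neutral molecule coming apart by itself through a six-membered cycle. It reasoned that two carbons would have to rehybridise at once; it also reasoned that a strong carbon-oxygen bond should break with little charge stabilisation.

Let us read the drawing alongside that thought. In your ester, C7 carries the methyl group and the carbonyl oxygen O6, and O3 links C7 to C4. C4 is bonded to C1, and C1 carries H1 and the perfluoroalkyl group. The new bond H1-O6 forms, and H1-C1 and C4-O3 break. C1-C4 rises to a double bond, O3-C7 rises to a double bond, and C7-O6 drops to a single bond. The step drawn here, read from left to right, is an ester pyrolysis (syn elimination of an acid from a carboxylic or carbonic ester).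

The forecaster argued that the perfluoroalkyl group on C1 should make H1 more acidic and help it leave as something like a proton. It reasoned that the same group should disfavour positive charge on C4 and slightly hinder the stretching of C4-O3. The forecaster concluded that the net effect should be a slight easing of the barrier. It pictured C4-O3 as stretched well beyond a normal length and H1-C1 as moderately extended. The forecaster judged that breaking and forming should balance in a central transition state.

Now walk along the computed path, one bond at a time, beginning with the bond that gives up the hydrogen. The calculation starts from an H1-C1 distance of 1.10 Å at the reactant end of the path. The saddle point, with a single imaginary frequency of 1330i cm-1, has an H1-C1 distance of 1.45 Å at the transition state. The forecast of 1.35 Å for H1-C1 was 0.10 Å too short, which counts as a hit.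

Turn now to the carbon-oxygen bond that breaks. For C4-O3 the two ends of the comparison are a C4-O3 distance of 1.43 Å at the reactant end of the path and a C4-O3 distance of 1.82 Å at the transition state. The forecast of 2.00 Å for C4-O3 was 0.18 Å too long.

The hydrogen's new partner, O6, shows an H1-O6 distance of 1.17 Å, against an H1-O6 distance of 0.97 Å at the product end of the path. Now watch the atoms move across the saddle. Of the stretching of the three forming and breaking bonds in the imaginary mode, H1-C1 makes up 53%. Of the stretching of the three forming and breaking bonds in the imaginary mode, H1-O6 makes up 46%. Of the stretching of the three forming and breaking bonds in the imaginary mode, C4-O3 makes up 2%.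

To see how far each bond has come, you need one convention: by bond order is meant the Wiberg bond order in the IAO basis, by charge the IAO charge, at B3LYP-D3(BJ)/def2-SVP. The three bonds drawn as forming or breaking stand at a bond order of 0.47 for H1-O6 at the transition state, a bond order of 0.36 for H1-C1 and a bond order of 0.50 for C4-O3. The remaining bonds of the ring show a bond order of 1.30 for C1-C4, a bond order of 1.44 for O3-C7 and a bond order of 1.40 for C7-O6. Taking the three drawn bonds as a group, the three forming and breaking bonds have made 55% of their change in bond order on average. The blind forecast that the transition state would be central holds: the saddle point is central. Along the path the bonds change in one stage.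

That leaves the height of the climb, which was your first question. For the energies, barriers are counted from the minimum at the reactant end of the path; unless something else is named they are given in electronic energy, in the gas phase, at ωB97M-V/def2-TZVP//B3LYP-D3(BJ)/def2-SVP. The overall balance of the step is a reaction energy in electronic energy between the minima at the two ends of the path at ωB97M-V/def2-TZVP//B3LYP-D3(BJ)/def2-SVP in the gas phase that comes to 15.1 kcal/mol.

A continuum medium is worth a glance as well. Going from the gas phase to the SMD (solvation model based on density) continuum model of acetonitrile at B3LYP-D3(BJ)/def2-SVP, in electronic energy, moves the barrier, counted from the reactant at its lowest located minimum, by 0.4 kcal/mol, which counts as about the same. Going from the gas phase to the SMD (solvation model based on density) continuum model of toluene at B3LYP-D3(BJ)/def2-SVP, in electronic energy, moves the barrier, counted from the reactant at its lowest located minimum, by 0.2 kcal/mol, which counts as about the same.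

Back in the gas phase, the functionals can be set side by side. In the calculation, on the geometries optimised at B3LYP-D3(BJ)/def2-SVP, the saddle point's and those of the minima on both sides, the barrier in electronic energy above the minimum at the reactant end of the path in the gas phase comes to 44.7 kcal/mol at B3LYP-D3(BJ)/def2-SVP, 43.9 kcal/mol at B3LYP-D3(BJ)/def2-TZVP, 49.5 kcal/mol at M06-2X/def2-TZVP, 44.7 kcal/mol at PBE0-D3(BJ)/def2-TZVP and 47.5 kcal/mol at ωB97M-V/def2-TZVP. The blind forecast of 43.0 kcal/mol for the barrier in electronic energy above the minimum at the reactant end of the path at ωB97M-V/def2-TZVP//B3LYP-D3(BJ)/def2-SVP in the gas phase was 4.5 kcal/mol too low.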